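`CC(=O)[CH:7]=[N+:9]=[N-:3].NC(=O)[CH:8]=[CH2:4]`

Student: When the diazo ketone adds to acrylamide, how do the two new bonds come into being along the path?

Tutor: Start with the ring of atoms in which the bonds change. It has five members: C7, N9 and N3 from the diazo compound `CC(=O)[CH:7]=[N+:9]=[N-:3]`, and C8 and C4 from the alkene `NC(=O)[CH:8]=[CH2:4]`. C7 carries the acetyl group and is joined to N9, which is joined to the terminal N3. C8 carries the amide group, and C4 is the methylene end of the alkene. In the product `CC(=O)[C@@H:7]1[N:9]=[N:3][CH2:4][C@H:8]1C(N)=O` these five atoms make up the ring, with the acetyl group on C7 next to the amide group on C8.

Now read off the changes. C7-C8 forms, joining the two substituted carbons. N3-C4 forms, joining the terminal nitrogen to the methylene end. Inside the alkene, C8-C4 drops to a single bond, and in the diazo unit C7-N9 drops to a single bond.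

That leaves open questions. How high is the barrier? Where on the path does the transition state lie? Do the two new bonds change one after the other, or not?

Two conventions are needed to follow the path. On energies: unless something else is named, an energy here is an electronic energy at B3LYP-D3(BJ)/def2-SVP in the gas phase, and a barrier is counted from the complex of the two partners. On the bonds: charges are IAO charges and bond orders are Wiberg bond orders in the IAO basis.

We begin at the reactant end and look at the two gaps that must close, from C7 to C8 and from N3 to C4. The calculation finds that 1% into the stretch of the path in which the bonds change, the electronic energy at B3LYP-D3(BJ)/def2-SVP in the gas phase stands at 9.5 kcal/mol above the complex of the two partners; C7-C8 is 2.69 Å long (bond order 0.04), N3-C4 is 2.58 Å long (0.06).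

Next comes the top of the path. As for its place, the transition state lies at 44% of the stretch of the path in which the bonds change. The height computed there is a barrier of 21.3 kcal/mol in electronic energy above the complex of the two partners at B3LYP-D3(BJ)/def2-SVP in the gas phase. A single-point energy on the same geometry gives a barrier of 22.6 kcal/mol in electronic energy above the complex of the two partners at ωB97M-V/def2-TZVP//B3LYP-D3(BJ)/def2-SVP in the gas phase.

You asked about the sequence of the two new bonds. For each one we can ask where its own change reaches the midpoint. For the carbon-carbon bond, C7-C8 is half changed at 55% of the stretch of the path in which the bonds change. For the nitrogen-carbon bond, N3-C4 is half changed at 52% of that stretch. On the order itself, along the path N3-C4 and C7-C8 change together.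

Finally, go on to the product end and look again at the same two distances, now as bonds of the ring, and at where the energy stands against the starting complex. In the computed path, 97% into the stretch of the path in which the bonds change, the electronic energy at B3LYP-D3(BJ)/def2-SVP in the gas phase stands at 11.9 kcal/mol below the complex of the two partners; C7-C8 is 1.65 Å long (bond order 0.90), N3-C4 is 1.58 Å long (0.94).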